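Look first at what surrounds the reacting atoms in this reaction: `C1CC1[C:6](=[CH2:9])[CH2:2][O:7][C:8]#[N:3]>>C1CC1[C:6]([CH2:9][N:3]=[C:8]=[O:7])=[CH2:2]`. On the left, O7 sits on the methylene carbon C2 and carries the cyano group, with C8 bonded to O7 and triple-bonded to N3. C2 is joined to C6, and C6 bears a cyclopropyl group and a double bond to the methylene end C9. Which bonds have to change? N3-C9 forms and O7-C2 breaks. C6-C9 drops to a single bond, N3-C8 drops to a double bond, C2-C6 rises to a double bond and C8-O7 rises to a double bond. Walk along N3, C8, O7, C2, C6 and C9, and you have the ring of six atoms that the reacting atoms form at the transition state.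

As drawn, from left to right, this step is a [3,3]-sigmatropic rearrangement of an allylic cyanate or thiocyanate to an isocyanate or isothiocyanate.

You now have three open questions. How high is the barrier? From where is it counted? And what happens to the number when you change the level?

Before any number, you need the convention: the level here is ωB97M-V/def2-TZVP//B3LYP-D3(BJ)/def2-SVP in the gas phase and the kind of energy electronic energy, save where another is named; a barrier is measured from the reactant at its lowest located minimum. For this one molecule, the calculation finds a barrier of 20.5 kcal/mol at ωB97M-V/def2-TZVP//B3LYP-D3(BJ)/def2-SVP in the gas phase, in electronic energy, above the reactant at its lowest located minimum. What about the starting point? Shift the start of the count and you arrive at a barrier of 20.5 kcal/mol at ωB97M-V/def2-TZVP//B3LYP-D3(BJ)/def2-SVP in the gas phase, in electronic energy, above the minimum at the reactant end of the path.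

Now keep the structures and change the level. What do you get? With the saddle point and the minima on both sides kept as optimised at B3LYP-D3(BJ)/def2-SVP, the barrier in electronic energy above the reactant at its lowest located minimum in the gas phase comes to 16.3 kcal/mol at B3LYP-D3(BJ)/def2-SVP, 16.7 kcal/mol at B3LYP/6-31G(d), 14.9 kcal/mol at B3LYP-D3(BJ)/6-31G(d), 19.6 kcal/mol at PBE0-D3(BJ)/def2-SVP and 20.5 kcal/mol at ωB97M-V/def2-TZVP.

Go through the shifts one at a time. Set against B3LYP-D3(BJ)/def2-SVP, B3LYP/6-31G(d)//B3LYP-D3(BJ)/def2-SVP moves the barrier, counted from the reactant at its lowest located minimum, by 0.4 kcal/mol, which counts as about the same, both in electronic energy in the gas phase. Then, set against B3LYP-D3(BJ)/def2-SVP, B3LYP-D3(BJ)/6-31G(d)//B3LYP-D3(BJ)/def2-SVP lowers the barrier, counted from the reactant at its lowest located minimum, by 1.4 kcal/mol, both in electronic energy in the gas phase. Then, set against B3LYP-D3(BJ)/def2-SVP, PBE0-D3(BJ)/def2-SVP//B3LYP-D3(BJ)/def2-SVP raises the barrier, counted from the reactant at its lowest located minimum, by 3.3 kcal/mol, both in electronic energy in the gas phase.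

Where does the step lead? On the right of the reaction, N3 sits on C9, and C8 stands between N3 and O7. The calculation finds a -29.7 kcal/mol reaction energy at B3LYP-D3(BJ)/def2-SVP in the gas phase, in electronic energy, between the minima at the two ends of the path. The step has a -25.6 kcal/mol reaction energy at ωB97M-V/def2-TZVP//B3LYP-D3(BJ)/def2-SVP in the gas phase, in electronic energy, between the minima at the two ends of the path.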